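`CS[C:2](=[S:1])[O:5][CH2:7]/[CH:6]=[CH:4]/OC(C)C`

On C2 of the reactant `CS[C:2](=[S:1])[O:5][CH2:7]/[CH:6]=[CH:4]/OC(C)C` sit a methylsulfanyl group, the doubly bonded sulfur S1 and the oxygen O5. O5 carries the methylene carbon C7, which is joined to the alkene carbon C6; the other alkene carbon, C4, bears a hydrogen and an isopropoxy group. The product is `CS[C:2]([S:1][C@@H:4](OC(C)C)[CH:6]=[CH2:7])=[O:5]`. As drawn, from left to right, this step is a [3,3] rearrangement of an O-allylic thiono compound to the S-allylic thiolo compound, drawn as one step. The new bond S1-C4 forms between the sulfur and the alkene carbon bearing the isopropoxy group, and O5-C7 breaks. C2-O5 rises to a double bond, and S1-C2 drops to a single bond. In the carbon chain, C7-C6 rises to a double bond and C6-C4 drops to a single bond, and C7 ends as a terminal methylene group. In the product C4 is bonded to S1, the isopropoxy oxygen, C6 and a hydrogen, four different groups, and it is drawn with one defined configuration. At the saddle point the reacting atoms form a ring of six atoms, a chair. The geometries are those optimised in the gas phase, and a solvent model enters by single-point energies on them; barriers are told in electronic energy, at B3LYP-D3(BJ)/def2-SVP; as its zero a barrier has the reactant at its lowest located minimum. This step has a barrier of 18.7 kcal/mol in the gas phase and one of 16.7 kcal/mol in a conductor-like polarizable continuum model of toluene, and the shift is -2.0 kcal/mol. Across the 367 steps counted in this class, eight of ten shifts lie from -1.3 kcal/mol to -0.3 kcal/mol, around a median of -0.9 kcal/mol; this step belongs to those counted and lies below that span. If a further step of this class is in question, the estimate of the barrier in the conductor-like model of toluene is the value in the gas phase less 0.9 kcal/mol, plus or minus 0.6 kcal/mol, the span's greatest distance from the median; the margin speaks of the shift alone and leaves open whether the continuum model is right; more than half of the median shift is margin here (0.6 kcal/mol of 0.9 kcal/mol): the direction carries to a further step, the size much less so. For the step at hand, 18.7 kcal/mol less 0.9 kcal/mol gives 17.8 kcal/mol; the calculation in the conductor-like model of toluene gives 16.7 kcal/mol, so that 1.1 kcal/mol lies between the two, outside the margin; without the 0.9 kcal/mol of the rule the gap is 2.0 kcal/mol.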